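Notes to self, for later. Start at the reactant end of the path, with the two molecules as drawn: `C/[N+:8]([O-:5])=[CH:3]/C1CC1.C/[CH:7]=[CH:4]\OC(F)(F)F>>C[N:8]1[O:5][C@H:7](C)[C@H:4](OC(F)(F)F)[C@@H:3]1C1CC1`

Take the left-hand molecule first. N8 carries a methyl group and a formal positive charge, it is bonded to O5, which has the formal negative charge, and it is double-bonded to C3. C3 carries one hydrogen and a cyclopropyl group. Now its partner. C7 and C4 share a double bond, C7 carries a methyl group, and C4 carries a hydrogen and an oxygen that bears the trifluoromethyl group.

On the right of the arrow, C3 is bonded to C4 and O5 is bonded to C7. Two bonds form: C3-C4 and O5-C7. C3-N8 drops to a single bond, and C4-C7 drops to a single bond. The product as drawn holds a five-membered ring. Read round that ring, the atoms run N8, O5, C7, C4, C3 and back to N8, and each substituent stays on the atom that carried it on the left.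

The step drawn here, read from left to right, is a 1,3-dipolar cycloaddition of a nitrone to an alkene.

This path runs through the exo transition state, with methyl as the reference group.

Convention for these notes: unless something else is named, an energy here is an electronic energy at B3LYP-D3(BJ)/def2-SVP in the gas phase and a barrier is counted from the complex of the two partners. Also, the bond orders are of Wiberg's kind, in the IAO basis.

Two distances to keep an eye on along the way: C3 to C4 and O5 to C7. 26% into the stretch of the path in which the bonds change, the electronic energy at B3LYP-D3(BJ)/def2-SVP in the gas phase stands at 15.2 kcal/mol above the complex of the two partners; C3-C4 is 2.52 Å long (bond order 0.12), O5-C7 is 2.29 Å long (0.14).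

Where does the transition state lie? The transition state lies at 51% of the stretch of the path in which the bonds change.

And how high does it stand? The calculation puts the climb to it at a 21.2 kcal/mol barrier above the complex of the two partners, in electronic energy at B3LYP-D3(BJ)/def2-SVP in the gas phase. Beside it stands a 23.4 kcal/mol barrier above the complex of the two partners, in electronic energy at ωB97M-V/def2-TZVP//B3LYP-D3(BJ)/def2-SVP in the gas phase.

How far have the bond changes come at that point? Judged by how far the bond changes have come at the transition state, 41% on average (under 40% early, over 60% late), the transition state is central; the per cent of the stretch says where it lies on the way, which is another measure.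

Look next at C3-C4 and O5-C7 again: 74% into the stretch of the path in which the bonds change, the electronic energy at B3LYP-D3(BJ)/def2-SVP in the gas phase stands at 12.8 kcal/mol above the complex of the two partners; C3-C4 is 1.93 Å long (bond order 0.70), O5-C7 is 1.82 Å long (0.67). The point at 74% of that stretch is not the path's end: its energy stands 29.3 kcal/mol above the minimum at the product end of the path. The whole path has a reaction energy that comes to -16.5 kcal/mol between the minima at the two ends of the path, in electronic energy at B3LYP-D3(BJ)/def2-SVP in the gas phase.

Do C3-C4 and O5-C7 change together or one after the other? Along the path C3-C4 and O5-C7 change together.

And at which point of the stretch is each of them half changed? C3-C4 is half changed at 57% of the stretch of the path in which the bonds change, and O5-C7 is half changed at 58% of that stretch.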